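`CC(C)O/[CH:2]=[CH:9]/[CH2:6][B:8]1OCCO1`

Start with what you can read off the drawing. C2 carries an isopropoxy group through its oxygen and is joined by a double bond to C9. C9 is joined to the methylene carbon C6, and C6 carries the boron atom B8. B8 itself sits in a ring, bound to two oxygen atoms, and those two oxygens are linked by a two-carbon bridge. Here is the step as drawn: `CC(C)O/[CH:2]=[CH:9]/[CH2:6][B:8]1OCCO1>>CC(C)O[C@H:2]([CH:9]=[CH2:6])[B:8]1OCCO1`. The step drawn here, read from left to right, is a 1,3-borotropic shift of an allylboron compound.

Which bonds change? B8-C2 forms and B8-C6 breaks, while C6-C9 rises to a double bond and C9-C2 drops to a single bond.

Now, what would you expect from these structures alone? The forecaster reasoned that no intermediate would be plausible, so the path should run in one stage through a single transition state. The forecaster thought that the two ring oxygens would tie up the empty orbital on boron and that this would push the barrier up. The forecaster reasoned, mistakenly, that the isopropoxy group would push electron density onto C2, the carbon that boron would have to reach; in an enol ether that density goes to the far carbon of the double bond, here C9. On the forecaster's premise, that donation should bring the new B8-C2 bond along ahead of the rupture of B8-C6. The forecaster expected the product to lie above the reactant, so the transition state should stand near the middle of the path. The forecaster concluded that the ring oxygens and the isopropoxy group would offset each other in the barrier.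

Let us follow the path and see. You need two conventions for this: unless something else is named, an energy here is an electronic energy at B3LYP-D3(BJ)/def2-SVP in the gas phase and a barrier is counted from the minimum at the reactant end of the path. Also, by bond order is meant the Wiberg bond order in the IAO basis, by charge the IAO charge.

For B8-C2 and B8-C6, the calculation finds that the point at 2% of the stretch of the path in which the bonds change has an electronic energy at B3LYP-D3(BJ)/def2-SVP in the gas phase of 19.0 kcal/mol above the minimum at the reactant end of the path, with 2.50 Å for B8-C2 (bond order 0.09), 1.56 Å for B8-C6 (0.93).

Where does the transition state lie? 62% of the stretch of the path in which the bonds change lies before the transition state. And how far have the bonds changed there? The blind forecast that the transition state would be central holds: at the transition state the two forming and breaking bonds stand, on average, at 53% of their change in bond order; under 40% counts as early and over 60% as late, so it is central; the per cent of the stretch measures something else, the place on the way.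

Do B8-C2 and B8-C6 change one after the other? B8-C2 reaches half of its change at 59% of the stretch of the path in which the bonds change, and B8-C6 reaches half of its change at 61% of that stretch. The blind forecast that B8-C2 would change before B8-C6 along the path stays open: the calculation does not settle it.

In how many stages do the bonds move? The forecast that the path would run in one stage holds: along the path the bonds change in one stage.

How high is the barrier? The calculation gives a 43.2 kcal/mol barrier above the minimum at the reactant end of the path, in electronic energy at ωB97M-V/def2-TZVP//B3LYP-D3(BJ)/def2-SVP in the gas phase. The path itself has a 43.8 kcal/mol barrier above the minimum at the reactant end of the path, in electronic energy at B3LYP-D3(BJ)/def2-SVP in the gas phase. The blind forecast of 27.0 kcal/mol for the barrier in electronic energy above the minimum at the reactant end of the path at B3LYP-D3(BJ)/def2-SVP in the gas phase came out 16.8 kcal/mol too low.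

Now look again at B8-C2 and B8-C6, where the point at 99% of the stretch of the path in which the bonds change has an electronic energy at B3LYP-D3(BJ)/def2-SVP in the gas phase of 23.0 kcal/mol above the minimum at the reactant end of the path, with 1.58 Å for B8-C2 (bond order 0.89), 2.49 Å for B8-C6 (0.10). From the point at 99% of that stretch the energy has 14.8 kcal/mol yet to fall to the minimum at the product end of the path. For the whole step you have an 8.2 kcal/mol reaction energy between the minima at the two ends of the path, in electronic energy at B3LYP-D3(BJ)/def2-SVP in the gas phase.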